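Take this reaction, `CC/[N:2]=[C:4](\C)[N:6](c1ccco1)[C:5](C)=O>>CC[N:2](/[C:4](C)=[N:6]/c1ccco1)[C:5](C)=O`, and look for the bonds that have to be made and broken: C5-N2 has to be made, and C5-N6 has to be broken. As drawn, from left to right, this step is a 1,3-shift of an acyl group between the two nitrogens of an amidine.

What do you have in the reactant? Start at N2, which carries an ethyl group and is joined to C4 by a double bond. C4 carries a methyl group and is bonded to both nitrogens. Now look at N6, which has three neighbours: C4, a furan ring and C5. The furan ring is attached to N6 through the ring carbon next to the ring oxygen. C5 is the carbonyl carbon of an acetyl group, so it bears a methyl group and a double bond to oxygen. N2 has two neighbours in this structure, the ethyl group and C4.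

Which group changes its nitrogen? It is the acetyl group, and C5 is its reacting atom. C5-N2 forms and C5-N6 breaks. N6-C4 rises to a double bond. C4-N2 drops to a single bond.

And what stays as drawn? The ethyl group stays on N2, and the methyl group stays on C4. The furan ring stays on N6, with its five ring atoms, four carbons and one oxygen, drawn alike on both sides. The acetyl group also keeps its methyl group and its carbonyl oxygen.

What is new in the product? You now find an amide nitrogen at N2, which bears the ethyl group, the acetyl group and C4. N6 now has two neighbours, the furan ring and C4, with a double bond to C4.

B3LYP-D3(BJ)/def2-SVP, gas phase, for energies, geometries and harmonic frequencies alike; in this class one molecule passes through the saddle point, and both barriers count from the reactant at its lowest located minimum. The energy that vibrations keep at absolute zero, the zero-point energy, differs between starting point and saddle point: that difference is added. The barrier goes from 24.4 kcal/mol in electronic energy to 23.2 kcal/mol with zero-point energy: by -1.2 kcal/mol. Four in five of 59 counted reactions of the class show a correction from -2.0 kcal/mol to -1.4 kcal/mol, median -1.7 kcal/mol. Among these reactions a correction of -1.7 kcal/mol brought the electronic barrier to the one with zero-point energy, within a margin of 0.3 kcal/mol, in at least four cases in five. Here: 24.4 kcal/mol less 1.7 kcal/mol leaves 22.7 kcal/mol, against 23.2 kcal/mol computed: 0.5 kcal/mol apart, outside the margin.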